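`C[N+:4](=[CH2:7])[CH2-:8].C1CC1[C:5]#[CH:2]>>C[N:4]1[CH2:7][CH:2]=[C:5](C2CC2)[CH2:8]1`

`C[N+:4](=[CH2:7])[CH2-:8].CO[C:5]#[CH:2]>>CO[C:5]1=[CH:2][CH2:7][N:4](C)[CH2:8]1`

The pair shown is made of two reactions of a single class: from left to right as drawn, a 1,3-dipolar cycloaddition of an azomethine ylide to an alkyne each time.

One group separates the two reactions: the cyclopropyl member has a cyclopropyl group on C5 of the alkyne, and the methoxy member has a methoxy group, bonded through its oxygen, on that same atom. The left-hand side of each reaction holds two molecules. One is the azomethine ylide, with a double bond between N4 and C7, a formal positive charge on N4 and a formal negative charge on C8. The other is the alkyne, with its triple bond between C2 and C5. The right-hand side holds one molecule, a five-membered ring of N4, C7, C2, C5 and C8. Two new bonds close that ring: C7-C2 and C8-C5. C7-N4 drops to a single bond, C2-C5 is a double bond in place of a triple bond, and both formal charges are gone. On both sides of each reaction, the changed group stands directly on C5, an atom whose bonds change.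

Only the level changes; the reaction energies stay electronic and in the gas phase; at neither level is a structure relaxed again: reactants and products stand as optimised at B3LYP-D3(BJ)/def2-SVP; two reaction energies within 1.0 kcal/mol of each other are too close to call; otherwise the more negative one is named as the lower; both reaction energies are defined alike: the difference between the separate, relaxed molecules of the two sides, with the left-hand side subtracted.

At M06-2X/def2-TZVP the cyclopropyl member shows a reaction energy of -81.9 kcal/mol, the methoxy member one of -93.3 kcal/mol; the difference comes to 11.4 kcal/mol, and the lower value belongs to the methoxy member.

The cyclopropyl member's reaction energy at ωB97M-V/def2-TZVP amounts to -86.5 kcal/mol, the methoxy member's to -97.9 kcal/mol; the two differ by 11.4 kcal/mol, with the methoxy member the lower.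

The methoxy member's reaction energy less the cyclopropyl member's equals the energy of an exchange on paper, in which the methoxy member's reaction runs forwards and the cyclopropyl member's backwards.

Between M06-2X/def2-TZVP and ωB97M-V/def2-TZVP the shifts in reaction energy are -4.6 kcal/mol for the cyclopropyl member, -4.6 kcal/mol for the methoxy member: the difference stays at -11.4 kcal/mol, the same to the tenth.

In this class, where 545 pairs of 374 reactions are counted, the median sizes are 5.4 kcal/mol for the shift of a reaction energy and 0.3 kcal/mol for the change of a difference; in eight pairs out of ten the change stays at 0.9 kcal/mol or less; of 467 pairs with a lower member at M06-2X/def2-TZVP, that member is still the lower at ωB97M-V/def2-TZVP in 461, the other one in none, and the call is too close in 6; this pair is part of that count.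

In the case of one more pair from this class, take the difference as it stands at M06-2X/def2-TZVP and use that value at ωB97M-V/def2-TZVP: eight pairs out of ten stay within 0.9 kcal/mol; the lower member stays the lower in 461 of 467 pairs that can be ranked; one reaction energy alone shifts by 5.4 kcal/mol in the median, at least double the 0.3 kcal/mol of a difference; the counts compare one setting with the other and give no verdict on either level.

In this pair the difference is the same to the tenth at both settings, within the rule's 0.9 kcal/mol; at M06-2X/def2-TZVP as at ωB97M-V/def2-TZVP, the lower reaction energy belongs to the methoxy member.

How often such an estimate holds was counted on some computed cases of the class; for further cases it may hold less often.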